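`Clc1cccc([N:3]=[N+:4]=[N-:5])c1.NC(=O)[CH:6]=[CH2:1]`

Five atoms make up the ring in which the bonds change: the three azide nitrogens N3, N4 and N5 of `Clc1cccc([N:3]=[N+:4]=[N-:5])c1` and the two alkene carbons C6 and C1 of `NC(=O)[CH:6]=[CH2:1]`. In the azide, N3 carries the chlorophenyl ring, N4 is the central atom with the formal positive charge, and N5 is the terminal atom with the formal negative charge. In the acrylamide, C6 bears the carboxamide group and C1 is the unsubstituted methylene end. The product `NC(=O)[C@H:6]1[N:3](c2cccc(Cl)c2)[N:4]=[N:5][CH2:1]1` holds all five atoms in one five-membered heterocycle. Reading the two sides against each other gives the bookkeeping. N3-C6 forms, which joins the aryl-bearing nitrogen to the carbon that carries the amide. N5-C1 forms, which joins the terminal nitrogen to the methylene carbon. C6-C1 drops to a single bond. N3-N4 drops to a single bond as well. In the product the formal charges are gone, N4 and N5 share the one remaining double bond of the ring, and C6 has become a stereocentre. At the saddle point, the amide carbonyl group is s-trans to the reacting C6-C1 double bond.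

Several things are left open by the drawings. How long are the two contacts at the reactant end of the path, and what does that geometry cost? Where on the path does the transition state lie? How high is it? Do the bonds change in one event or in separate ones? What do the two new bonds look like at the product end?

Two conventions are needed. For the energies, barriers are counted from the complex of the two partners; unless something else is named they are given in electronic energy, in the gas phase, at B3LYP-D3(BJ)/def2-SVP. For the bonds, by bond order is meant the Wiberg bond order in the IAO basis.

The path is entered from the reactant end, and the quantities to watch are the two nitrogen-carbon distances across the open side of the ring. In the calculation, at 2% of the stretch of the path in which the bonds change the electronic energy at B3LYP-D3(BJ)/def2-SVP in the gas phase is 6.9 kcal/mol above the complex of the two partners, with N3-C6 at 2.51 Å (bond order 0.05), N5-C1 at 2.64 Å (0.06).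

The next thing to locate is the top of the profile. On the computed path, the transition state lies at 46% of the stretch of the path in which the bonds change. As to its character, judged by how far the bond changes have come, the transition state is early. The height of the saddle point comes out as a 16.2 kcal/mol barrier in electronic energy above the complex of the two partners at B3LYP-D3(BJ)/def2-SVP in the gas phase. A single-point energy on the same geometry gives a 21.2 kcal/mol barrier in electronic energy above the complex of the two partners at ωB97M-V/def2-TZVP//B3LYP-D3(BJ)/def2-SVP in the gas phase.

Then comes the question of how the bond changes are distributed. The analysis of the bond orders finds that along the path the bonds change in one stage. Each new bond has its own midpoint: N3-C6 is half changed at 61% of the stretch of the path in which the bonds change, and N5-C1 is half changed at 52% of that stretch.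

What remains is the product end, where the ring atoms are to be inspected once again through the same two contacts and the energy. There, at 99% of the stretch of the path in which the bonds change the electronic energy at B3LYP-D3(BJ)/def2-SVP in the gas phase is 13.8 kcal/mol below the complex of the two partners, with N3-C6 at 1.60 Å (bond order 0.88), N5-C1 at 1.51 Å (0.97).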